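Look at the step as drawn: `N#C[C:1]#[N+:6][CH-:3][C:7](C1CC1)=[O:9]>>N#C[c:1]1[n:6][cH:3][c:7](C2CC2)[o:9]1`. Start with what sits around the reacting atoms. C1 carries the cyano group and is triple-bonded to the positively charged N6. N6 is bonded to C3, which bears one hydrogen and the formal negative charge. C3 is joined to C7, and C7 carries the cyclopropyl group and the carbonyl oxygen O9.

As drawn, from left to right, this step is a ring closure of a C-acyl nitrile ylide to an oxazole.

What has to change? C1-O9 forms and closes the ring, and the oxazole ring of the product has five atoms. No bond breaks as drawn. Instead, C1-N6 drops from a triple to a double bond, C7-O9 drops to a single bond and C3-C7 gains double-bond character. So you have three questions to keep in mind. How far has the new bond come at the saddle point? What has happened to its neighbours, C1-N6 included? And does O9 pass electrons to C1 on the way in?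

For the answers, note that the charges are IAO charges and the bond orders are of Wiberg's kind, in the IAO basis, at B3LYP-D3(BJ)/def2-SVP. The optimised saddle point has C1-O9 at 2.54 Å at the transition state, and the finished ring has C1-O9 at 1.37 Å at the product end of the path. The new bond there shows a bond order of 0.15 for C1-O9 at the transition state, and C1-O9 has covered 10% of the way to its product bond order. What about the neighbours? At that same point you find a bond order of 1.12 for C3-C7, a bond order of 2.07 for C1-N6 and a bond order of 1.67 for C7-O9. So where on the path are we? The saddle point is early.

Now the electrons. For the oxygen, the calculation has O9 with a charge of -0.46 e at the reactant end of the path and O9 with a charge of -0.45 e at the transition state. For the carbon it has C1 with a charge of 0.09 e at the reactant end of the path and C1 with a charge of 0.12 e at the transition state.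

How high is the climb? Note that unless something else is named, an energy here is an electronic energy at ωB97M-V/def2-TZVP on geometries from B3LYP-D3(BJ)/def2-SVP in the gas phase and a barrier is counted from the reactant at its lowest located minimum. Reaching the saddle point takes a 4.2 kcal/mol barrier at ωB97M-V/def2-TZVP//B3LYP-D3(BJ)/def2-SVP in the gas phase, in electronic energy, above the reactant at its lowest located minimum. And where does the step end? It ends with a -46.7 kcal/mol reaction energy at ωB97M-V/def2-TZVP//B3LYP-D3(BJ)/def2-SVP in the gas phase, in electronic energy, between the reactant and the product, each at its lowest located minimum.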